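In `C[N:2]([CH3:8])[CH2:6][N:3](C)C>>C[N:2]=[CH2:6].C[N:3](C)[CH3:8]`, the bond to be made is C8-N3 and the bonds to be broken are C8-N2 and C6-N3, while C6-N2 rises to a double bond. A class here gathers steps in which the same bonds change; in this step a carbon-nitrogen bond forms, two carbon-nitrogen bonds break and a carbon-nitrogen single bond becomes a double bond; its fellow members are steps that start from one molecule, from a public data set, recomputed here. Membership goes by the changing bonds and by which of them share an atom, not by what else the molecule bears; the largest member has 10 non-hydrogen atoms. The reactant, `C[N:2]([CH3:8])[CH2:6][N:3](C)C`, is an open-chain diamine: the methylene carbon C6, with its two hydrogens, links the two tertiary amine nitrogens N2 and N3. Apart from C6, each nitrogen carries two methyl groups. On N2, one of them is the labelled carbon C8, which bears three hydrogens and has N2 as its only heavy neighbour; the other has no label. Both methyl groups on N3 are unlabelled. The drawing has no ring and no formal charge. The two amine ends are identical as drawn, and the labels alone tell N2 from N3. At the saddle point, the reacting atoms C8, N2, C6 and N3 form a ring of four atoms. The step gives two molecules. One is the imine `C[N:2]=[CH2:6]`, whose new feature is the double bond between C6 and N2: besides it, C6 bears two hydrogens and N2 one methyl group. The other is trimethylamine, `C[N:3](C)[CH3:8]`, in which N3 now bears C8 as its third methyl group. Counted from the minimum at the reactant end of the path: electronic energies, gas phase, geometries from B3LYP-D3(BJ)/def2-SVP throughout. This step's barrier reads 88.1 kcal/mol at B3LYP/def2-SVP and 86.7 kcal/mol at B3LYP-D3(BJ)/def2-SVP, a move by -1.4 kcal/mol. The class's own record, 162 steps computed alike: a median move of -0.7 kcal/mol, eight of ten from -1.6 kcal/mol to +0.2 kcal/mol: this step lies inside that span. The class's median move, -0.7 kcal/mol, is smaller than the allowance, so it is the allowance that counts; the barrier at B3LYP-D3(BJ)/def2-SVP of a next step computed alike is estimated by its barrier at B3LYP/def2-SVP with the class's median added, give or take 0.9 kcal/mol: eight of ten or more of the counted steps lay inside. Left as it stands, this step's 88.1 kcal/mol at B3LYP/def2-SVP lies 1.4 kcal/mol from its barrier at B3LYP-D3(BJ)/def2-SVP; with the median added the sum reads 87.4 kcal/mol and misses by 0.7 kcal/mol: within the allowance. The 162 steps counted include this step.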